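An acetyl group on one nitrogen, an amino group on the neighbouring carbon and a methyl group on the other end of a carbon-carbon double bond: these are the groups around the reacting atoms in `C[C:7](=O)[NH:9]/[C:5](N)=[CH:8]\C>>[H]/[N:9]=[C:5](\N)[C@H:8](C)[C:7](C)=O`. The bonds that change in this step: a carbon-carbon bond forms, a carbon-nitrogen bond breaks, a carbon-nitrogen single bond becomes a double bond and a carbon-carbon double bond becomes a single bond; the members of its class, steps that start from one molecule, drawn from two public data sets and recomputed here, share this pattern. In the steps of one class the same bonds change and the same ones share an atom; the members have at most 10 non-hydrogen atoms.

The reactant is a single open-chain molecule. At its centre stands N9, an amide nitrogen that carries one hydrogen and links two carbons. One is C7, the carbonyl carbon of the acetyl group, which also holds a methyl group and the oxygen. The other is C5, an alkene carbon that carries the amino group and is double-bonded to C8. C8 carries one hydrogen and a methyl group. C7 and C8 share no bond in the reactant; they are three bonds apart, through N9 and C5. In the step, C7-C8 forms and N9-C7 breaks. N9-C5 rises to a double bond, and C5-C8 drops to a single bond. At the saddle point, C7, C8, C5 and N9 form a ring of four atoms. In the product, C7 is a ketone carbon bonded to C8. C8 is now a saturated carbon bearing hydrogen, methyl, C5 and C7, and it is a stereocentre as drawn. N9 now bears one hydrogen and a double bond to C5, and C5 is an amidine carbon.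

Both barriers count from the minimum at the reactant end of the path, at B3LYP-D3(BJ)/def2-SVP, with geometries and harmonic frequencies of that level, as an ideal gas at 298.15 K and 1 atm; in this class one molecule passes through the saddle point. To reach a free energy of activation the electronic barrier is corrected for zero-point energy, for thermal enthalpy and, through minus the temperature times its change, for entropy. For this step the calculation gives 44.0 kcal/mol in electronic energy and 42.6 kcal/mol in free energy: its correction is -1.4 kcal/mol. 194 steps counted for the class: a median correction of -1.7 kcal/mol, four in five between -3.4 kcal/mol and -0.6 kcal/mol; this step's correction lies inside that range. On a further step of the class take 1.7 kcal/mol off the electronic barrier and keep a margin of 1.7 kcal/mol: that held in at least four of five counted steps. Here: 42.3 kcal/mol with the median correction, 42.6 kcal/mol by the calculation: 0.3 kcal/mol apart, inside the margin.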